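Exam question: describe how the step `O=[C:1]=[C:4](F)F.CCC(C)(C)[C:3]#[CH:5]>>CCC(C)(C)[C:3]1=[CH:5][C:4](F)(F)[C:1]1=O` runs, from the bonds that change to its barrier and the energy at its end.

Start from the drawn structures. C4 carries two fluorine atoms and is double-bonded to C1, which carries the oxygen. C5 is the alkyne end with one hydrogen, and C3 carries a carbon bearing two methyl groups and an ethyl group. The step drawn here, read from left to right, is a [2+2] cycloaddition of a ketene with an alkyne to a cyclobutenone. Partner A is `O=[C:1]=[C:4](F)F`, which bears C1 and C4, and partner B is `[CH:5]#[C:3]C(C)(C)CC`, which bears C3 and C5.

Two bonds form: C4-C5 and C1-C3. C4-C1 drops to a single bond, and C3-C5 drops to a double bond. The product holds a four-membered ring. The open questions are these: does one new bond run ahead of the other, does an intermediate lie on the path, which partner gives electrons, and what does the climb cost?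

How long are the two new bonds at the saddle point? The optimised structure has C4-C5 at 2.71 Å and C1-C3 at 1.94 Å at the transition state, with a single imaginary frequency of 258i cm-1. Bond orders are Wiberg bond orders in the IAO basis and charges are IAO charges, at B3LYP-D3(BJ)/def2-SVP. How far has each new bond come there? C1-C3 stands at 34% of its change in bond order at the transition state, and C4-C5 stands at 9% of its change in bond order. The two forming bonds have made 22% of their change in bond order on average, and the transition state is early. Along the path C4-C5 lags behind C1-C3, and along the path the bonds change in one stage.

Which partner gives electrons to the other? Partner B has given up 0.25 e of charge at the transition state, and partner A has taken up 0.25 e of charge at the transition state.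

Energies come next. The setting, unless another is named: electronic energy, M06-2X/def2-TZVP//B3LYP-D3(BJ)/def2-SVP, the gas phase, with a barrier measured from the complex of the two partners. Of the two frontier orbital pairings, the gap from the HOMO of partner B to the LUMO of partner A at B3LYP-D3(BJ)/def2-SVP, 4.5 eV, is smaller than the gap from the HOMO of partner A to the LUMO of partner B at B3LYP-D3(BJ)/def2-SVP, 7.9 eV. What does it cost to bend each partner into shape? The electronic distortion energy of partner B at B3LYP-D3(BJ)/def2-SVP in the gas phase, 3.3 kcal/mol, is smaller than that of partner A, 16.6 kcal/mol. Against this stands an electronic interaction energy of -18.6 kcal/mol between the two distorted partners at the transition state at B3LYP-D3(BJ)/def2-SVP in the gas phase.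

How high is the barrier, and where does the step end? The calculation gives a barrier of 8.7 kcal/mol at M06-2X/def2-TZVP//B3LYP-D3(BJ)/def2-SVP in the gas phase, in electronic energy, above the complex of the two partners. The step ends with a -67.1 kcal/mol reaction energy at M06-2X/def2-TZVP//B3LYP-D3(BJ)/def2-SVP in the gas phase, in electronic energy, between the minima at the two ends of the path.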